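`CS[CH:5]=[C:7]=O.CC(C)[CH:4]=[O:2]`

A methylthio group sits on C5 and an isopropyl group on C4 in the reaction `CS[CH:5]=[C:7]=O.CC(C)[CH:4]=[O:2]>>CS[C@@H:5]1[C:7](=O)[O:2][C@H:4]1C(C)C`. The step drawn here, read from left to right, is a [2+2] cycloaddition of a ketene with a carbonyl compound to a beta-lactone. The ketene `CS[CH:5]=[C:7]=O` is a chain of three heavy atoms, C5, C7 and the ketene oxygen, joined by two consecutive double bonds. C5 bears one hydrogen and the sulfur of the methylthio group, and that sulfur carries a methyl group; C7 bears no hydrogen and no substituent beyond its two double bonds. The aldehyde `CC(C)[CH:4]=[O:2]` has its carbonyl group between C4 and O2; C4 bears one hydrogen and the branching carbon of the isopropyl group, which carries two methyl groups. Two bonds form between the molecules. C5-C4 joins the substituted end of the ketene to the carbonyl carbon of the aldehyde, and C7-O2 joins the central ketene carbon to the aldehyde oxygen. C5-C7 drops to a single bond, and C4-O2 drops to a single bond. The double bond between C7 and the ketene oxygen stays as drawn, and no atom is lost from either molecule. The product `CS[C@@H:5]1[C:7](=O)[O:2][C@H:4]1C(C)C` has a new four-membered ring of three carbons and one oxygen. In it, C7 is a ring carbonyl carbon bonded to O2, while C5 keeps its methylthio group and hydrogen and C4 its isopropyl group and hydrogen, and each of these two atoms is drawn as a stereocentre. Gas phase, electronic energies, barriers from the separated molecules; the geometries come from B3LYP-D3(BJ)/def2-SVP. From B3LYP/def2-SVP to B3LYP-D3(BJ)/def2-SVP this step's barrier goes from 20.8 kcal/mol to 15.0 kcal/mol: by -5.8 kcal/mol. For that change the class's median is -5.8 kcal/mol over 357 steps computed alike; eight of ten lie between -7.6 kcal/mol and -4.4 kcal/mol; this step lies inside that span. The barrier at B3LYP/def2-SVP with the class's median added came within 1.8 kcal/mol of the barrier at B3LYP-D3(BJ)/def2-SVP in eight of ten or more of these steps: allow for as much on a next step of the class. For this step the sum is 15.0 kcal/mol and the barrier at B3LYP-D3(BJ)/def2-SVP 15.0 kcal/mol: 0.0 kcal/mol apart, within the allowance.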